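In `O=[C:1]1[CH2:8][C@:9](C2CCCC2)(C(F)(F)F)[O:2]1>>O=[C:1]=[O:2].FC(F)(F)[C:9](C1CCCC1)=[CH2:8]`, the reacting carbon C9 carries a trifluoromethyl group and a cyclopentyl group, and the reacting carbon C8 beside it is a methylene carbon. As drawn, from left to right, this step is a loss of carbon dioxide from a beta-lactone ([2+2] cycloreversion to an alkene). One molecule stands on the left of the arrow and two stand on the right. The reactant `O=[C:1]1[CH2:8][C@:9](C2CCCC2)(C(F)(F)F)[O:2]1` has a four-membered ring of three carbons and one oxygen. Within that ring, C1 is the carbonyl carbon of the lactone, O2 is the ring oxygen, and O2 joins C1 to C9. Two bonds break in this step: C8-C1, between the methylene carbon and the carbonyl carbon, and C9-O2, between the substituted carbon and the ring oxygen. With both gone, the four-membered ring is absent from the product side. One product, `O=[C:1]=[O:2]`, is carbon dioxide, and it contains C1, O2 and the carbonyl oxygen of the reactant. In this molecule O2-C1 rises to a double bond, and C1 bears two double bonds to oxygen. The other product, `[CH2:8]=[C:9](C1CCCC1)C(F)(F)F`, is an alkene in which C8-C9 rises to a double bond, with C8 as its methylene end. C9 is drawn as a stereocentre in the reactant, and as an alkene carbon in the product it is none. All three species are drawn without formal charges. The class is one in which one molecule becomes two; each reaction energy is the difference between the separate, relaxed molecules of the two sides: what the product side has, less what the reactant side has; energies, geometries and harmonic frequencies alike come from B3LYP-D3(BJ)/def2-SVP, gas phase; each species counts as an ideal gas at 1 atm, 298.15 K. This step's reaction energy: -7.9 kcal/mol in electronic energy, -22.3 kcal/mol in free energy; the correction is -14.4 kcal/mol. -12.8 kcal/mol is the entropy term by itself: splitting one molecule into two trades vibration for translation and rotation; beside the entropy term stands -1.6 kcal/mol of zero-point energy and thermal enthalpy. Class aside, over 8,144 computed steps in which one molecule becomes two, none larger than 24 non-hydrogen atoms, the median of the corrections is -15.1 kcal/mol and four in five fall between -17.1 kcal/mol and -13.3 kcal/mol; where no class is known, take 15.1 kcal/mol off the electronic reaction energy and keep a margin of 2.0 kcal/mol. That margin comes from the steps counted, most of which lose a small molecule, and does not hold for every class: many steps that split a molecule take off about 18 kcal/mol. Among 172 counted steps of this class the median correction is -13.4 kcal/mol; -14.3 kcal/mol to -13.1 kcal/mol holds four in five; the step told here stands under that range. On a further step of the class the estimate of the reaction energy in free energy is its electronic reaction energy less 13.4 kcal/mol, give or take 0.9 kcal/mol, that range's farthest reach from its median; such a margin covers the correction alone and says nothing of how accurate either reaction energy is. On this step the coarser rule gives -23.0 kcal/mol against -22.3 kcal/mol computed: 0.7 kcal/mol apart, inside the coarser rule's margin of 2.0 kcal/mol. Worked with the class's median, -7.9 kcal/mol less 13.4 kcal/mol comes to -21.3 kcal/mol, 1.0 kcal/mol from the computed -22.3 kcal/mol, outside the class's margin of 0.9 kcal/mol; of the two the rule by the count of molecules lands nearer.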